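In `O=C(C(F)(F)F)[C@H:7]1[CH:9]=[CH:5][CH2:2][C:1](=O)[O:6]1>>O=[C:1]=[O:6].O=C(C(F)(F)F)/[CH:7]=[CH:9]\[CH:5]=[CH2:2]`, C7 bears a trifluoroacetyl group and one hydrogen, and it is bonded to the ring oxygen O6 and the alkene carbon C9. C1, the other ring neighbour of O6, is a carbonyl carbon bonded to the methylene carbon C2, and C2 is bonded to the alkene carbon C5.

As drawn, from left to right, this step is a retro-hetero-Diels-Alder loss of carbon dioxide from a 3,6-dihydro-2-pyranone to a diene.

What is the starting molecule? The ring of `O=[C:1]1[CH2:2][CH:5]=[CH:9][C@H:7](C(=O)C(F)(F)F)[O:6]1` has six members: five carbon atoms and O6. The ester link runs from C1 through O6 to C7, and C5-C9 is the one double bond in the ring. C7 is the one stereocentre drawn. The carbonyl oxygen on C1 stands outside the ring, and the trifluoroacetyl group stands outside it too, on C7.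

Which bonds break? Two bonds break, both of them in the ring: C2-C1 and C7-O6. These are the two bonds that hold the C1 and O6 pair to the chain of four carbons C2, C5, C9 and C7.

Which bonds change their order? There are four. O6-C1 rises to a double bond, and so do C2-C5 and C9-C7, while C5-C9 drops to a single bond. No hydrogen changes its place in the drawn structures.

What stands on the right of the arrow? One product is `O=[C:1]=[O:6]`, made of C1, O6 and the carbonyl oxygen that C1 already bore. The other is the open-chain diene `[CH2:2]=[CH:5]/[CH:9]=[CH:7]\C(=O)C(F)(F)F`, which has no ring. It ends in a methylene group at C2 and in the trifluoroacetyl group at C7, and it is drawn cis about C9-C7.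

In this class one molecule passes through the saddle point; level, geometries and harmonic frequencies: B3LYP-D3(BJ)/def2-SVP; an ideal gas, 298.15 K, 1 atm; barriers count from the reactant at its lowest located minimum.

A Gibbs free energy of activation adds to the electronic barrier the changes in zero-point energy, thermal enthalpy and, times minus the temperature, entropy.

This reaction's barrier: 42.5 kcal/mol in electronic energy, 40.5 kcal/mol in free energy; the correction is -2.0 kcal/mol.

491 reactions of the class are counted: their median correction is -2.2 kcal/mol, and four of five run from -2.9 kcal/mol to -1.4 kcal/mol; here it lies inside that range.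

What to try on a further reaction of the class: take off 2.2 kcal/mol, allow a margin of 0.8 kcal/mol; at least four cases in five stayed inside that.

Here: 40.3 kcal/mol with the median correction, 40.5 kcal/mol by the calculation: 0.2 kcal/mol apart, inside the margin.

How often such an estimate holds was counted on some computed cases of the class; for further cases it may hold less often.

B3LYP-D3(BJ)/def2-SVP puts this step's electronic barrier too low: on the same geometries ωB97M-V/def2-TZVP gives 50.6 kcal/mol.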